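The ring of atoms in which the bonds change can be read from the reaction as drawn: `C[CH:7]=[N+:9]=[N-:6].CCOC(=O)[CH:3]=[C:4](C)C>>CCOC(=O)[C@@H:3]1[C@H:7](C)[N:9]=[N:6][C:4]1(C)C`. At the saddle point the reacting atoms form a ring of five atoms: C7, N9, N6, C4 and C3. As drawn, from left to right, this step is a 1,3-dipolar cycloaddition of a diazo compound to an alkene. On the left, C7 carries a methyl group and is the carbon end of the diazo unit, with N9 in the middle and N6 at the terminus. In the other molecule, C3 carries the ester group, C4 carries two methyl groups, and the two carbons share a double bond. Two bonds form, C7-C3 and N6-C4. C3-C4 drops to a single bond, and C7-N9 drops to a single bond as well. The saddle point is s-cis: the non-reacting carbonyl group on C3 has its oxygen on the same side of its bond to C3 as the double bond C3-C4.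

The saddle point and the minima on both sides were optimised at B3LYP-D3(BJ)/def2-SVP, and every other level discussed here is a single point on those geometries. How high is the barrier at the level of the optimisation, and what reaction energy comes with it? How far does each number differ from level to level?

The setting, unless another is named: electronic energy, B3LYP-D3(BJ)/def2-SVP, the gas phase, with a barrier measured from the separated molecules. The calculation finds an 8.7 kcal/mol barrier in electronic energy above the separated molecules at B3LYP-D3(BJ)/def2-SVP in the gas phase. The step as a whole carries a reaction energy of -31.5 kcal/mol in electronic energy between the separate, relaxed molecules of the two sides at B3LYP-D3(BJ)/def2-SVP in the gas phase.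

Turn now to B3LYP/6-31G(d), the first of the single points. The saddle point comes out with a 17.5 kcal/mol barrier in electronic energy above the separated molecules at B3LYP/6-31G(d)//B3LYP-D3(BJ)/def2-SVP in the gas phase. For the step as a whole there is a reaction energy of -24.7 kcal/mol in electronic energy between the separate, relaxed molecules of the two sides at B3LYP/6-31G(d)//B3LYP-D3(BJ)/def2-SVP in the gas phase. In electronic energy in the gas phase, the change from B3LYP-D3(BJ)/def2-SVP to B3LYP/6-31G(d)//B3LYP-D3(BJ)/def2-SVP raises the barrier, counted from the separated molecules, by 8.8 kcal/mol.

The second single point uses PBE0-D3(BJ)/def2-SVP. This one yields an 8.2 kcal/mol barrier in electronic energy above the separated molecules at PBE0-D3(BJ)/def2-SVP//B3LYP-D3(BJ)/def2-SVP in the gas phase. Across the step it assigns a reaction energy of -39.1 kcal/mol in electronic energy between the separate, relaxed molecules of the two sides at PBE0-D3(BJ)/def2-SVP//B3LYP-D3(BJ)/def2-SVP in the gas phase. In electronic energy in the gas phase, the change from B3LYP-D3(BJ)/def2-SVP to PBE0-D3(BJ)/def2-SVP//B3LYP-D3(BJ)/def2-SVP moves the barrier, counted from the separated molecules, by 0.5 kcal/mol: the two values count as about the same.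

The third single point uses M06-2X/def2-TZVP. This one yields a 13.6 kcal/mol barrier in electronic energy above the separated molecules at M06-2X/def2-TZVP//B3LYP-D3(BJ)/def2-SVP in the gas phase. Across the step it assigns a reaction energy of -34.6 kcal/mol in electronic energy between the separate, relaxed molecules of the two sides at M06-2X/def2-TZVP//B3LYP-D3(BJ)/def2-SVP in the gas phase. In electronic energy in the gas phase, the change from B3LYP-D3(BJ)/def2-SVP to M06-2X/def2-TZVP//B3LYP-D3(BJ)/def2-SVP raises the barrier, counted from the separated molecules, by 4.9 kcal/mol.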